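`C[C:3]1=[C:1](C)[C@@H:6](C(F)(F)F)[C:9]1=O`

Let us begin with what has to change at the board. One bond breaks: C9-C6. C9-C3 rises to a double bond, C1-C6 rises to a double bond, and C3-C1 drops to a single bond. We write the reactant up as `C[C:3]1=[C:1](C)[C@@H:6](C(F)(F)F)[C:9]1=O`, a four-membered ring. C3 and C1 each carry a methyl group, C6 carries the trifluoromethyl group and a hydrogen, and C9 carries the oxygen.

Now we follow the atoms. With C9-C6 broken, the ring is open, and one molecule has become one molecule of the same atoms. In the drawn products, C9 stands doubly bonded to both C3 and its oxygen. C1 keeps its methyl group and its link to C3, and C6 keeps the hydrogen and the trifluoromethyl group. C1 and C6 now share a double bond, and that double bond can be drawn in two ways.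

The same four bonds change on both paths. What separates them is the name of the alkene. We have the E-alkene path, `C[C:3]1=[C:1](C)[C@@H:6](C(F)(F)F)[C:9]1=O>>C[C:3](/[C:1](C)=[CH:6]/C(F)(F)F)=[C:9]=O`, and the Z-alkene path, `C[C:3]1=[C:1](C)[C@@H:6](C(F)(F)F)[C:9]1=O>>C[C:3](/[C:1](C)=[CH:6]\C(F)(F)F)=[C:9]=O`.

A convention for the board: bond orders are Wiberg bond orders in the IAO basis and charges are IAO charges, at B3LYP-D3(BJ)/def2-SVP. We have several open questions. How long is the breaking bond at each transition state? How high is each barrier? Do the two paths differ in the charges on the atoms of that bond?

We take the E-alkene path, with the ring opening at C9-C6. The optimised structure has C9-C6 at 2.16 Å at the E-alkene transition state. Now we draw the other alkene, with the same atoms and the same breaking bond. Here the optimised structure has C9-C6 at 2.22 Å at the Z-alkene transition state. Where do these two structures stand along their paths? The transition state is late in both paths.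

Now we turn to the energies. The level is ωB97M-V/def2-TZVP//B3LYP-D3(BJ)/def2-SVP in the gas phase and the energies are given in electronic energy, unless something else is named; a barrier is counted from the reactant at its lowest located minimum. Setting the two paths side by side, from the Z-alkene path to the E-alkene path the barrier in electronic energy above the reactant at its lowest located minimum at ωB97M-V/def2-TZVP//B3LYP-D3(BJ)/def2-SVP in the gas phase goes down by 1.8 kcal/mol, from 30.8 kcal/mol to 29.0 kcal/mol. With both barriers on the board, the E-alkene path is favoured over the Z-alkene path, of the paths computed.

What sets the two transition states apart? We return to the breaking bond: C9-C6 at the Z-alkene transition state, 2.22 Å, is longer than that bond at the E-alkene transition state, 2.16 Å. And the charges on its two atoms? The two paths are about the same in the charge on C9 and the charge on C6, all at the transition state.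

Next we look at the two ends of the reaction, the ring against each open product. The reaction energy in electronic energy between the separate, relaxed molecules of the two sides at ωB97M-V/def2-TZVP//B3LYP-D3(BJ)/def2-SVP in the gas phase on the E-alkene path, 5.1 kcal/mol, is lower than that on the Z-alkene path, 8.4 kcal/mol.

One more look at the barriers. The barrier in electronic energy above the reactant at its lowest located minimum at B3LYP-D3(BJ)/def2-SVP in the gas phase on the Z-alkene path, 28.6 kcal/mol, is higher than that on the E-alkene path, 26.3 kcal/mol.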